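What actually changes in this enol ester when the acyl group moves, and how high is the barrier for it?

Let us begin with the groups around the reacting atoms, as drawn: `CCC[C:6](=O)[O:1]/[C:9](C)=[CH:2]\[C:5](C(F)(F)F)=[O:7]>>CCC[C:6](=O)[O:7]/[C:5](C(F)(F)F)=[CH:2]\[C:9](C)=[O:1]`.

As drawn, from left to right, this step is a 1,5-shift of an acyl group between the two oxygens of an enol ester of a 1,3-dicarbonyl compound.

Take the reactant atom by atom. C6 is the carbonyl carbon of the butanoyl group: it bears its own doubly bonded oxygen and a propyl chain. O1 is the ester oxygen, and it links C6 to C9. C9 bears a methyl group and is joined by a double bond to C2. C2 carries one hydrogen and links C9 to C5. C5 bears the trifluoromethyl group and is a ketone carbon, with O7 as its carbonyl oxygen. The atoms O1, C9, C2, C5 and O7 form an open chain with an oxygen at each end, and the butanoyl group stands on O1 at one of those ends. The molecule has no ring as drawn. The methyl group, the trifluoromethyl group, the propyl chain and the carbonyl oxygen on C6 take part in none of the bonds that change.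

Now the changes. The new bond O7-C6 forms, and O1-C6 breaks. Along the chain, C5-C2 rises to a double bond and C9-O1 rises to a double bond. O7-C5 drops to a single bond, and C2-C9 drops to a single bond.

The product `CCC[C:6](=O)[O:7]/[C:5](=[CH:2]\[C:9](C)=[O:1])C(F)(F)F` has the butanoyl group on O7. C5 now bears O7 and the trifluoromethyl group at its new double bond to C2, and C9, with its methyl group, is a ketone carbon with O1 as its carbonyl oxygen.

Counted from the reactant at its lowest located minimum: electronic energies, gas phase, geometries from B3LYP-D3(BJ)/def2-SVP throughout.

13.5 kcal/mol at B3LYP-D3(BJ)/def2-SVP, 13.2 kcal/mol at B3LYP-D3(BJ)/def2-TZVP: this step's barrier moves by -0.3 kcal/mol between the two.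

That move has a median of -0.1 kcal/mol in its class (160 steps computed alike) and runs from -0.5 kcal/mol to +0.7 kcal/mol in eight of ten: this step lies inside that span.

The class's median move, -0.1 kcal/mol, is small: what counts on a next step of this class computed alike is the allowance: the barrier at B3LYP-D3(BJ)/def2-SVP with the median added came within 0.8 kcal/mol of the barrier at B3LYP-D3(BJ)/def2-TZVP in eight of ten or more of these steps.

For this step the sum is 13.4 kcal/mol and the barrier at B3LYP-D3(BJ)/def2-TZVP 13.2 kcal/mol: 0.2 kcal/mol apart, within the allowance.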